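`OC[C:6](/[CH:9]=[CH:5]\[CH:3]=[CH2:7])=[CH2:8]>>OC[C:6]1=[CH:9][CH:5]=[CH:3][CH2:7][CH2:8]1`

`Fc1cc(F)cc([C:6](/[CH:9]=[CH:5]\[CH:3]=[CH2:7])=[CH2:8])c1>>Fc1cc(F)cc([C:6]2=[CH:9][CH:5]=[CH:3][CH2:7][CH2:8]2)c1`

The pair shown is made of two reactions of a single class: from left to right as drawn, a 6 pi electrocyclic ring closure each time.

The same six carbon atoms take part in the hydroxymethyl member and in the 3,5-difluorophenyl member, and the labels run alike along them: C8, C6, C9, C5, C3, C7. On the left-hand side of each reaction these atoms form an open chain of three alternating double bonds, with a methylene end at C8 and another at C7. On the right-hand side of each stands a six-membered ring with two double bonds. C7-C8 forms, and this new bond closes the ring. No connection between two atoms is broken outright. C6-C8, C5-C9 and C7-C3 each drop to a single bond, while C9-C6 and C3-C5 each rise to a double bond. The one group that is changed stands on C6, on the left-hand side and on the right-hand side alike. In the hydroxymethyl member it is a methylene carbon bearing a hydroxyl group; in the 3,5-difluorophenyl member it is a phenyl ring bearing two fluorine atoms, joined to C6 through a ring carbon. The group therefore stands directly on an atom whose bonds change, and that atom is next to C8, one end of the new bond. The hydroxyl oxygen and the fluorine atoms stand further off.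

Lower means further towards the negative; at 1.0 kcal/mol or less apart, two reaction energies are too close to call; right-hand side less left-hand side, taken between the reactant and the product, each at its lowest located minimum: that is either member's reaction energy; the reaction energies compared are electronic ones, for the gas phase; structures are not part of the comparison: reactants and products are those optimised at B3LYP-D3(BJ)/def2-SVP for both levels.

At B3LYP/def2-SVP, -19.3 kcal/mol is computed as the reaction energy of the hydroxymethyl member, -22.1 kcal/mol as that of the 3,5-difluorophenyl member; the two differ by 2.8 kcal/mol, with the 3,5-difluorophenyl member the lower.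

Taken at B3LYP-D3(BJ)/def2-SVP, the reaction energy is -20.1 kcal/mol in the hydroxymethyl member's case and -21.9 kcal/mol in the 3,5-difluorophenyl member's, so that the 3,5-difluorophenyl member lies 1.8 kcal/mol lower.

The difference, the 3,5-difluorophenyl member's reaction energy less the hydroxymethyl member's, is itself a reaction energy: that of a formal exchange, the 3,5-difluorophenyl member's reaction run forwards and the hydroxymethyl member's run backwards.

The hydroxymethyl member's reaction energy shifts by -0.8 kcal/mol between B3LYP/def2-SVP and B3LYP-D3(BJ)/def2-SVP; the 3,5-difluorophenyl member's shifts by +0.2 kcal/mol; the difference was -2.8 kcal/mol and becomes -1.8 kcal/mol: a change of 1.0 kcal/mol.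

From 88 reactions of this class 108 pairs were formed and counted: the median shift of a reaction energy is 1.0 kcal/mol in size, the median change of a difference 0.4 kcal/mol; eight in ten differences change by 1.0 kcal/mol or less; ranking is possible at B3LYP/def2-SVP for 78 pairs: at B3LYP-D3(BJ)/def2-SVP the ranking comes out the same in 75, opposite in none, too close to call in 3; this pair is part of that count.

In the case of one more pair from this class, the difference at B3LYP-D3(BJ)/def2-SVP can be put equal to the one at B3LYP/def2-SVP, a rule that is off by 1.0 kcal/mol or less eight times out of ten; of the 78 ranked pairs the ranking survives in 75; one reaction energy alone shifts by 1.0 kcal/mol in the median, at least double the 0.4 kcal/mol of a difference; the 1.0 kcal/mol reflects how the differences scatter, not how accurate either level is.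

For this pair the rule is off by 1.0 kcal/mol, a miss within the 1.0 kcal/mol that covers eight pairs in ten; the 3,5-difluorophenyl member stays the lower member, at B3LYP/def2-SVP and at B3LYP-D3(BJ)/def2-SVP.

How often such an estimate holds was counted on some computed cases of the class; for further cases it may hold less often.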